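Which groups sit on the reacting atoms of `C[N+:4](C)([O-:1])[CH2:9][CH2:5]CC#N>>C[N:4](C)[OH:1].N#CC[CH:5]=[CH2:9]`? N4 carries two methyl groups, O1 and C9, and the drawing gives it a formal positive charge. O1 is bonded to N4 alone and carries the formal negative charge. C9 is a methylene group between N4 and C5. C5 is a methylene group too: beside C9 it bears H5, a second hydrogen, and another methylene group that ends in the cyano group.

As drawn, from left to right, this step is a Cope elimination.

How many molecules take part? One molecule stands on the left, and all five named atoms, O1, N4, C9, C5 and H5, lie in it. Two molecules stand on the right. The two methyl groups on N4 and the cyano group carry labels on none of their atoms, and their bonds stay as drawn.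

Which bonds change? Four do, all between named atoms. H5-C5 breaks and H5-O1 forms. C9-N4 breaks; it is the one bond between the nitrogen and the carbon chain that bears the cyano group. C5-C9 rises to a double bond.

What is new in the products? In `C[N:4](C)[OH:1]`, O1 now bears the former H5 as a hydroxyl group, and N4 bears the two methyl groups and O1. In `N#CC[CH:5]=[CH2:9]`, the new feature is the double bond between C5 and C9: C9 is a methylene end, and C5 bears one hydrogen and the methylene group that carries the cyano group. Every atom in both products is neutral as drawn.

Counted from the reactant at its lowest located minimum; in this class one molecule passes through the saddle point; all at B3LYP-D3(BJ)/def2-SVP in the gas phase, the geometries and harmonic frequencies too. The energy that vibrations keep at absolute zero, the zero-point energy, differs between starting point and saddle point: that difference is added. The barrier goes from 17.8 kcal/mol in electronic energy to 13.4 kcal/mol with zero-point energy: by -4.4 kcal/mol. 63 reactions of the class are counted: their median correction is -4.3 kcal/mol, and four of five run from -4.8 kcal/mol to -3.5 kcal/mol. Taking 4.3 kcal/mol off the electronic barrier of each of these reactions gave the one with zero-point energy to within 0.8 kcal/mol in at least four cases in five: the margin to keep. What the median correction gives here, 13.5 kcal/mol, misses the computed 13.4 kcal/mol by 0.1 kcal/mol: inside the margin. On the same geometries the more reliable ωB97M-V/def2-TZVP gives this step an electronic barrier of 25.6 kcal/mol.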